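The ring of atoms in which the bonds change is best read from the step as drawn, `Cl/[CH:5]=[CH:7]/[CH:1]=[CH2:3].c1cc(C[CH:6]=[O:4])co1>>Cl[C@H:5]1[CH:7]=[CH:1][CH2:3][O:4][C@@H:6]1Cc1ccoc1`. The step drawn here, read from left to right, is a hetero-Diels-Alder reaction of a diene with a heterodienophile. At the saddle point the reacting atoms form a ring of six atoms, C5, C7, C1, C3, O4 and C6, and the transition state is exo. The chlorine stays on C5, and the furan ring stays joined through a methylene group to C6. Two bonds form, C5-C6 and C3-O4. In the drawn structures, C6-O4 drops to a single bond, C5-C7 and C1-C3 each drop to a single bond, and C7-C1 rises to a double bond.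

The saddle point and the minima on both sides were optimised at B3LYP-D3(BJ)/def2-SVP in the gas phase. The other two levels discussed here are single points on those structures, and no structure was reoptimised at either of them. This discussion therefore concerns one saddle point and three levels. What barrier belongs to this step, and by how much does the number differ from level to level?

Energies are given in electronic energy at B3LYP-D3(BJ)/def2-SVP in the gas phase and a barrier is counted from the separated molecules, unless something else is named. At the level of the geometry, the step carries an 18.6 kcal/mol barrier above the separated molecules, in electronic energy at B3LYP-D3(BJ)/def2-SVP in the gas phase. For the two sides, the calculation finds a reaction energy of -28.6 kcal/mol between the separate, relaxed molecules of the two sides, in electronic energy at B3LYP-D3(BJ)/def2-SVP in the gas phase.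

The first single point changes the basis set alone and assigns the step a 23.0 kcal/mol barrier above the separated molecules, in electronic energy at B3LYP-D3(BJ)/def2-TZVP//B3LYP-D3(BJ)/def2-SVP in the gas phase. In electronic energy in the gas phase, the change from B3LYP-D3(BJ)/def2-SVP to B3LYP-D3(BJ)/def2-TZVP//B3LYP-D3(BJ)/def2-SVP raises the barrier, counted from the separated molecules, by 4.4 kcal/mol. For the two sides, this single point returns a reaction energy of -21.8 kcal/mol between the separate, relaxed molecules of the two sides, in electronic energy at B3LYP-D3(BJ)/def2-TZVP//B3LYP-D3(BJ)/def2-SVP in the gas phase.

The second single point uses ωB97X-D/def2-SVP, which keeps the basis set of the geometry's level. It assigns the step a 22.7 kcal/mol barrier above the separated molecules, in electronic energy at ωB97X-D/def2-SVP//B3LYP-D3(BJ)/def2-SVP in the gas phase. For the two sides, it returns a reaction energy of -33.5 kcal/mol between the separate, relaxed molecules of the two sides, in electronic energy at ωB97X-D/def2-SVP//B3LYP-D3(BJ)/def2-SVP in the gas phase. In electronic energy in the gas phase, the change from B3LYP-D3(BJ)/def2-SVP to ωB97X-D/def2-SVP//B3LYP-D3(BJ)/def2-SVP raises the barrier, counted from the separated molecules, by 4.1 kcal/mol. Outside that comparison, ωB97M-V/def2-TZVP, which benchmarks usually find more accurate, gives this step a barrier of 24.7 kcal/mol and a reaction energy of -29.6 kcal/mol on the same geometries.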